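One molecule stands at the start of both paths in this case: `CC[CH2:6][C:4]1([N+:3](=[O:8])[O-:10])CCCC[CH2:2]1`. Its ring is six-membered, and one ring carbon carries two substituents, a nitro group and a propyl chain. In the labels used below, that carbon is C4, the nitrogen of the nitro group is N3, and the oxygen that receives a hydrogen is O10. Both paths remove the nitro group from C4 and deliver a hydrogen to O10 in the same step, and both end in the same small molecule, `O=NO`. What differs is the carbon that gives up the hydrogen. C4 has three carbon neighbours: one in the chain and two in the ring, and the two ring neighbours are alike as drawn. That leaves two branches to follow.

On path 1 the hydrogen comes from the chain: `CC[CH2:6][C:4]1([N+:3](=[O:8])[O-:10])CCCCC1>>CC[CH:6]=[C:4]1CCCCC1.[N:3](=[O:8])[OH:10]`. H6-C6 breaks, H6-O10 forms, C4-N3 breaks, and C6-C4 rises to a double bond that lies outside the ring. On path 2 the hydrogen comes from the ring: `CCC[C:4]1([N+:3](=[O:8])[O-:10])CCCC[CH2:2]1>>CCC[C:4]1=[CH:2]CCCC1.[N:3](=[O:8])[OH:10]`. H2-C2 breaks, H2-O10 forms, C4-N3 breaks, and C2-C4 rises to a double bond inside the ring. The two alkenes are isomers: the carbon skeleton stays the same, and only the place of the double bond differs.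

Four questions stand open. How far have the bonds to the moving hydrogen come at each transition state? How high is each barrier? Does C4-N3 stand in the same relation to those bonds on both paths? Do the two alkenes part in reaction energy?

Begin with the hydrogen in flight. Bond orders are Wiberg bond orders in the IAO basis, at B3LYP-D3(BJ)/def2-SVP. For the hydrogen from the chain, H6-O10 has made 52% of its change in bond order at the transition state of path 1, and H6-C6 has made 57% of its change in bond order. The hydrogen from the ring comes next: H2-O10 has made 50% of its change in bond order at the transition state of path 2, and H2-C2 has made 55% of its change in bond order.

The heights of the two saddle points are the next matter. The level is ωB97M-V/def2-TZVP//B3LYP-D3(BJ)/def2-SVP in the gas phase, the energies are given in electronic energy and a barrier is counted from the reactant at its lowest located minimum, unless something else is named. Set side by side, from path 1 to path 2 the barrier in electronic energy above the reactant at its lowest located minimum at ωB97M-V/def2-TZVP//B3LYP-D3(BJ)/def2-SVP in the gas phase goes up by 2.0 kcal/mol, from 45.4 kcal/mol to 47.4 kcal/mol. With both barriers in place, path 1 is favoured over path 2, of the paths computed.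

In what do the two transition states differ? The two paths are about the same in the mean share of their change in bond order that the three forming and breaking bonds have made, the share of its change in bond order that C4-N3 has made and the synchronicity, all at the transition state. Where on the path do they stand? The transition state is late in both paths. Each path also has its own ordering among the bonds. Which is further on at the saddle point of path 1, the bond from C4 to N3 or the new one to O10? At the transition state of path 1, H6-O10 is less advanced than C4-N3. Path 2 poses the question for both bonds to H2. C4-N3 is further along than H2-O10 at the transition state of path 2, and C4-N3 is further along than H2-C2 at the transition state of path 2.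

The products remain, with their double bonds in two different places. The reaction energy in electronic energy between the separate, relaxed molecules of the two sides at ωB97M-V/def2-TZVP//B3LYP-D3(BJ)/def2-SVP in the gas phase on path 1, 22.0 kcal/mol, and that on path 2, 21.1 kcal/mol, are about the same. One further comparison concerns the two barriers once more. The barrier in electronic energy above the reactant at its lowest located minimum at B3LYP-D3(BJ)/def2-SVP in the gas phase on path 1, 43.3 kcal/mol, is lower than that on path 2, 45.1 kcal/mol.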